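Start with the bonds. In `CCO[C:9](=[CH2:2])[N-:1][N+:8]#[C:4]c1ccccc1>>CCO[C:9]1=[N:1][N:8]=[C:4](c2ccccc2)[CH2:2]1` you have to make C4-C2, and no bond has to break. What else changes on the way across? N1-C9 rises to a double bond. C9-C2 drops to a single bond. C4-N8 is drawn triple on the left and double on the right. The formal charges sit on N1, negative, and N8, positive, in the reactant, and the product carries none. The new bond joins C4, which bears the phenyl ring, to the methylene end, C2. The product holds a five-membered ring.

The step drawn here, read from left to right, is a 1,5-electrocyclisation of an N-vinyl nitrile imine.

Now, what do you want to know? How high is the saddle point on the way to this ring? And when somebody quotes you "the barrier", which number do they mean? One saddle point can be quoted in several ways, and each of them is correct.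

You need a convention before any number: energies are given in electronic energy at ωB97M-V/def2-TZVP//B3LYP-D3(BJ)/def2-SVP in the gas phase, unless something else is named, and a barrier is counted from the reactant at its lowest located minimum. On that footing, the ring closure faces an 11.1 kcal/mol barrier in electronic energy above the reactant at its lowest located minimum at ωB97M-V/def2-TZVP//B3LYP-D3(BJ)/def2-SVP in the gas phase.

Let us walk through the kinds of energy, one at a time. What about zero-point energy? The calculation gives a 10.8 kcal/mol barrier in electronic energy with zero-point energy above the reactant at its lowest located minimum at ωB97M-V/def2-TZVP//B3LYP-D3(BJ)/def2-SVP in the gas phase. Going from electronic energy to electronic energy with zero-point energy at B3LYP-D3(BJ)/def2-SVP in the gas phase moves the barrier, counted from the reactant at its lowest located minimum, by 0.3 kcal/mol, which counts as about the same.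

Next comes enthalpy. The enthalpy of activation is the enthalpy of the transition state minus the enthalpy of the reactant. For this ring closure you get a 10.0 kcal/mol barrier in enthalpy above the reactant at its lowest located minimum at ωB97M-V/def2-TZVP//B3LYP-D3(BJ)/def2-SVP in the gas phase. Going from electronic energy to enthalpy at B3LYP-D3(BJ)/def2-SVP in the gas phase lowers the barrier, counted from the reactant at its lowest located minimum, by 1.1 kcal/mol.

And free energy? With every mode treated as harmonic, the closure stands at a 13.1 kcal/mol barrier in free energy (harmonic, 1 atm) above the reactant at its lowest located minimum at ωB97M-V/def2-TZVP//B3LYP-D3(BJ)/def2-SVP in the gas phase. Going from electronic energy to free energy (harmonic, 1 atm) at B3LYP-D3(BJ)/def2-SVP in the gas phase raises the barrier, counted from the reactant at its lowest located minimum, by 2.0 kcal/mol. Switch the standard state and you have a 13.1 kcal/mol barrier in free energy (harmonic, 1 M) above the reactant at its lowest located minimum at ωB97M-V/def2-TZVP//B3LYP-D3(BJ)/def2-SVP in the gas phase.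

What happens when you handle the low modes differently? Back at the original standard state, you find a 12.0 kcal/mol barrier in free energy (low modes after Grimme, 1 atm) above the reactant at its lowest located minimum at ωB97M-V/def2-TZVP//B3LYP-D3(BJ)/def2-SVP in the gas phase. Going from electronic energy to free energy (low modes after Grimme, 1 atm) at B3LYP-D3(BJ)/def2-SVP in the gas phase moves the barrier, counted from the reactant at its lowest located minimum, by 0.9 kcal/mol, which counts as about the same. Switch the standard state once more and you arrive at a 12.0 kcal/mol barrier in free energy (low modes after Grimme, 1 M) above the reactant at its lowest located minimum at ωB97M-V/def2-TZVP//B3LYP-D3(BJ)/def2-SVP in the gas phase.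

Where does the step lead? The step has a -56.5 kcal/mol reaction energy in electronic energy between the minima at the two ends of the path at ωB97M-V/def2-TZVP//B3LYP-D3(BJ)/def2-SVP in the gas phase. The calculation also shows a -45.7 kcal/mol reaction energy in electronic energy between the minima at the two ends of the path at B3LYP-D3(BJ)/def2-SVP in the gas phase.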